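`[H]/N=[CH:4]\[N:3](C)[CH:8]=[C:2](O)O`

Two bonds have to be made, C8-C4 and N3-C2, and one has to be broken, N3-C4. The whole change reads `[H]/N=[CH:4]\[N:3](C)[CH:8]=[C:2](O)O>>[H]/N=[CH:4]\[C@H:8]1[C:2](O)(O)[N:3]1C`.

What sits around these atoms? In the reactant `[H]/N=[CH:4]\[N:3](C)[CH:8]=[C:2](O)O`, N3 bears a methyl group and is bonded to both C4 and C8. C4 is the carbon of the imine group. C8 is doubly bonded to C2, and C2 bears two hydroxyl groups. In the product `[H]/N=[CH:4]\[C@H:8]1[C:2](O)(O)[N:3]1C`, N3, C2 and C8 make up a three-membered ring, the imine carbon C4 hangs on C8, and C2-C8 drops to a single bond. The four reacting atoms form a ring of four atoms at the saddle point.

What has to be known next? How close has C4 come to C8 at the saddle point, how close has N3 come to C2, and how much is left of the bond from N3 to C4? For the geometry, the calculation gives lengths of 1.82 Å for C8-C4 and 1.51 Å for N3-C2 and 1.51 Å for N3-C4 at the transition state.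

How much bonding goes with these distances? That question needs a yardstick. A word on the one used: charges are IAO charges and bond orders are Wiberg bond orders in the IAO basis, at B3LYP-D3(BJ)/def2-SVP on the data set's geometries. On that yardstick, which of the two new bonds holds more? The calculation finds that the bond order of N3-C2 at the transition state, 0.80, is larger than that of C8-C4, 0.51. Against its own change between reactant and product, N3-C2 stands at 81% of its change in bond order at the transition state, and C8-C4 stands at 51% of its change in bond order. The ranking of the two is plain: N3-C2 is further along than C8-C4 at the transition state.

And the bond that is given up? There N3-C4 stands at 32% of its change in bond order at the transition state, and at the transition state, N3-C4 is less advanced than N3-C2. What has become of the former double bond? The calculation gives a C2-C8 bond order of 1.04 at the transition state.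

Does the saddle point look like one side or the other? By the calculation, on average the three forming and breaking bonds stand at 55% of their change in bond order, and the transition state is central.

Only now does the question of height make sense, and a sceptic asks beforehand what kind of energy is meant. A word on convention: what follows is electronic energy at B3LYP-D3/TZVP in the gas phase wherever nothing else is named, with each barrier counted from the reactant as the data set optimised it on its own. Bond orders and charges are ours, at B3LYP-D3(BJ)/def2-SVP on the geometries of the RGD1 data set; the energies are that set's own, at B3LYP-D3/TZVP; the set assigned the saddle point to this reaction with a trained classifier, and it reports no path followed from it at a DFT level.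

How high is the climb? The calculation gives a barrier in electronic energy at B3LYP-D3/TZVP in the gas phase (above the reactant as the data set optimised it on its own) that comes to 83.0 kcal/mol. How do the two sides compare? It gives a 20.6 kcal/mol reaction energy in electronic energy at B3LYP-D3/TZVP in the gas phase (between the molecules of the two sides, each as the data set optimised it on its own). And what does the way back cost? For that direction the calculation gives a reverse barrier of 62.4 kcal/mol in electronic energy at B3LYP-D3/TZVP in the gas phase (above the product as the data set optimised it on its own).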